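The forecaster was shown the structures of this reaction: `COC[NH2+:8][BH3-:1].Fc1cc(F)cc([CH:2]=[O:3])c1>>COC[NH:8][BH2:1].Fc1cc(F)cc([CH2:2][OH:3])c1`. The forecaster thought at once that the whole change should run strongly downhill. The forecaster reasoned that H1-C2 and H8-O3 would be strong new bonds and that B1-H1 would be a weak one to give up.

As drawn, from left to right, this step is a transfer of two hydrogens from an amine borane to a carbonyl group.

Which atoms are involved? Partner A is `[BH3-:1][NH2+:8]COC`, which bears B1, H8, H1 and N8, and partner B is `[O:3]=[CH:2]c1cc(F)cc(F)c1`, which bears C2 and O3. In partner A, N8 is joined to B1 and also carries H8 and the methoxymethyl group, while B1 carries H1. In partner B, C2 is double bonded to O3 and stands on a ring with two fluorine atoms. Two bonds form, H8-O3 and H1-C2. Two bonds break, H8-N8 and B1-H1. C2-O3 drops to a single bond.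

How high should the barrier be? The forecaster reasoned that the two fluorine atoms would make C2 more electrophilic. It thought this would help H1 across to C2 and push the barrier down. The forecaster judged that the methoxymethyl group on N8 would matter little.

Where on the path should the transition state lie? The forecaster reasoned that a strongly downhill change would put it on the reactant side. It concluded that the transition state would be early. B1-H1 should be stretched only modestly beyond its normal length. The forecaster reasoned that H8-O3 would still be long because H8-N8 would only be starting to break.

So to the energies. For all that come next, the level is ωB97M-V/def2-TZVP//B3LYP-D3(BJ)/def2-SVP in the gas phase, the energies are given in electronic energy and a barrier is counted from the separated molecules, unless something else is named. The calculation gives a reaction energy of -21.4 kcal/mol between the separate, relaxed molecules of the two sides, in electronic energy at ωB97M-V/def2-TZVP//B3LYP-D3(BJ)/def2-SVP in the gas phase. The climb from the two partners comes out as a barrier of 5.1 kcal/mol above the separated molecules, in electronic energy at ωB97M-V/def2-TZVP//B3LYP-D3(BJ)/def2-SVP in the gas phase. The blind forecast of 17.0 kcal/mol for the barrier in electronic energy above the separated molecules at ωB97M-V/def2-TZVP//B3LYP-D3(BJ)/def2-SVP in the gas phase came out 11.9 kcal/mol too high.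

What do the bonds look like at the top of that climb? The boron side has a B1-H1 distance of 1.23 Å at the reactant end of the path and a B1-H1 distance of 1.39 Å at the transition state. The forecast of 1.36 Å for B1-H1 came out 0.03 Å too short, which counts as a hit.

On the oxygen side, the path ends with an H8-O3 distance of 0.97 Å at the product end of the path, and the optimised structure has an H8-O3 distance of 1.36 Å at the transition state. The forecast of 1.48 Å for H8-O3 came out 0.12 Å too long.

The two remaining bonds complete the geometry. The nitrogen side has an H8-N8 distance of 1.03 Å at the reactant end of the path and an H8-N8 distance of 1.15 Å at the transition state. The carbon side has an H1-C2 distance of 1.36 Å and an H1-C2 distance of 1.11 Å at the product end of the path.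

How does charge move between the partners? Charges are IAO charges and bond orders are Wiberg bond orders in the IAO basis, at B3LYP-D3(BJ)/def2-SVP. The boron end shows -0.36 e on B1 at the reactant end of the path and -0.16 e on B1 at the transition state. The oxygen end shows -0.42 e on O3 at the reactant end of the path and -0.55 e on O3 at the transition state. Partner A has given up 0.31 e of charge at the transition state, and partner B has taken up 0.31 e of charge at the transition state. The frontier orbitals give the direction of that flow a setting: the gap from the HOMO of partner A to the LUMO of partner B at B3LYP-D3(BJ)/def2-SVP, 5.1 eV, is smaller than the gap from the HOMO of partner B to the LUMO of partner A at B3LYP-D3(BJ)/def2-SVP, 7.8 eV.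

What does each partner pay to take up its shape at the top? The electronic distortion energy of partner B at B3LYP-D3(BJ)/def2-SVP in the gas phase, 14.8 kcal/mol, is smaller than that of partner A, 22.2 kcal/mol. Against that cost stands an electronic interaction energy of -37.9 kcal/mol between the two distorted partners at the transition state at B3LYP-D3(BJ)/def2-SVP in the gas phase.

How far has each of the four bonds come? B1-H1 has made 51% of its change in bond order at the transition state, and H1-C2 has made 47% of its change in bond order. On the other hydrogen, H8-O3 has made 30% of its change in bond order, and H8-N8 has made 29% of its change in bond order. On average the four forming and breaking bonds stand at 39% of their change in bond order. The blind forecast that the transition state would be early holds: this is an early transition state.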